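Which bonds are made and broken in `FC(F)(F)/[CH:7]=[CH:3]/[CH:5]=[CH:10]\[CH:8]=[CH:6]/[CH2:11]C(F)(F)F>>FC(F)(F)[CH2:7]\[CH:3]=[CH:5]/[CH:10]=[CH:8]\[CH:6]=[CH:11]\C(F)(F)F`? H11-C11 breaks and H11-C7 forms. As drawn, from left to right, this step is a [1,7]-sigmatropic hydrogen shift. The carbons between these two ends make up a chain: C3-C7, C10-C5 and C6-C8 drop to a single bond, while C11-C6, C8-C10 and C5-C3 rise to a double bond. C7 and C11 each carry a trifluoromethyl group. Drawn without labels, both sides are `FC(F)(F)/C=C/C=C\C=C/CC(F)(F)F`.

What has to be known before anyone quotes a barrier for this shift? How much energy does it cost to carry H11 from C11 to C7, and what kind of energy is meant by that question? Each number below belongs to one and the same saddle point, so a careful reader has to ask of each one what was counted.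

The terms come first: the level is ωB97M-V/def2-TZVP//B3LYP-D3(BJ)/def2-SVP in the gas phase and the energies are given in electronic energy, unless something else is named; a barrier is counted from the reactant at its lowest located minimum. On those terms, the calculation gives a 28.7 kcal/mol barrier in electronic energy above the reactant at its lowest located minimum at ωB97M-V/def2-TZVP//B3LYP-D3(BJ)/def2-SVP in the gas phase.

What happens once the vibrations are counted at their zero point? Counting them brings a 25.9 kcal/mol barrier in electronic energy with zero-point energy above the reactant at its lowest located minimum at ωB97M-V/def2-TZVP//B3LYP-D3(BJ)/def2-SVP in the gas phase. And enthalpy, the next kind on the way to free energy? Here the step has a 25.2 kcal/mol barrier in enthalpy above the reactant at its lowest located minimum at ωB97M-V/def2-TZVP//B3LYP-D3(BJ)/def2-SVP in the gas phase.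

The free energy of activation is the free energy of the saddle point minus that of the reactant, and a rate constant depends on it exponentially. Computed with harmonic vibrations, it appears as a 28.3 kcal/mol barrier in free energy (harmonic, 1 atm) above the reactant at its lowest located minimum at ωB97M-V/def2-TZVP//B3LYP-D3(BJ)/def2-SVP in the gas phase. Does the handling of the low modes matter? Treated after Grimme, they yield a 27.5 kcal/mol barrier in free energy (low modes after Grimme, 1 atm) above the reactant at its lowest located minimum at ωB97M-V/def2-TZVP//B3LYP-D3(BJ)/def2-SVP in the gas phase.

One choice remains, the standard state: what becomes of each free energy when the reference is a concentration? The harmonic treatment there yields a 28.3 kcal/mol barrier in free energy (harmonic, 1 M) above the reactant at its lowest located minimum at ωB97M-V/def2-TZVP//B3LYP-D3(BJ)/def2-SVP in the gas phase. The treatment after Grimme there yields a 27.5 kcal/mol barrier in free energy (low modes after Grimme, 1 M) above the reactant at its lowest located minimum at ωB97M-V/def2-TZVP//B3LYP-D3(BJ)/def2-SVP in the gas phase.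

Where does the step lead, once past the saddle point? The step has a reaction energy in electronic energy between the minima at the two ends of the path at ωB97M-V/def2-TZVP//B3LYP-D3(BJ)/def2-SVP in the gas phase that comes to 0.1 kcal/mol. The path also has a reaction energy in electronic energy between the minima at the two ends of the path at B3LYP-D3(BJ)/def2-SVP in the gas phase that comes to 0.0 kcal/mol.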